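`[BH3-:7][NH3+:6].COC[C:5](c1ccc(Cl)cc1)=[O:2]`

Two bonds have to form and two have to break: H6-O2 and H7-C5 form, H6-N6 and B7-H7 break, in `[BH3-:7][NH3+:6].COC[C:5](c1ccc(Cl)cc1)=[O:2]>>[BH2:7][NH2:6].COC[C@@H:5](c1ccc(Cl)cc1)[OH:2]`. As drawn, from left to right, this step is a transfer of two hydrogens from an amine borane to a carbonyl group.

The left side holds two partners. In `[BH3-:7][NH3+:6]`, boron B7 and nitrogen N6 are joined; B7 carries H7 and a formal negative charge, N6 carries H6 and a formal positive charge. In `COC[C:5](c1ccc(Cl)cc1)=[O:2]`, C5 is doubly bonded to O2 and bears a chlorophenyl ring and a methoxymethyl group. H7 has to pass from B7 to C5, and H6 from N6 to O2. On the right stand `[BH2:7][NH2:6]`, with B7 and N6 still joined and both formal charges gone, and `COC[C@H:5]([OH:2])c1ccc(Cl)cc1`, where C5 carries the former H7 and O2 carries the former H6. C5-O2 drops to a single bond.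

Two conventions come in here. By bond order is meant the Wiberg bond order in the IAO basis, by charge the IAO charge. Energies are given in electronic energy at B3LYP-D3(BJ)/def2-SVP in the gas phase, unless something else is named, and a barrier is counted from the complex of the two partners.

Take the four bonds H6-O2, H7-C5, H6-N6 and B7-H7 on the path: at 26% of the stretch of the path in which the bonds change the electronic energy at B3LYP-D3(BJ)/def2-SVP in the gas phase is 11.7 kcal/mol above the complex of the two partners, with H6-O2 at 1.52 Å (bond order 0.17), H7-C5 at 1.64 Å (0.20), H6-N6 at 1.07 Å (0.72), B7-H7 at 1.26 Å (0.72).

Where does the transition state for H6 and H7 lie? The transition state lies at 37% of the stretch of the path in which the bonds change. Judged by how far the bond changes have come at the transition state, 37% on average (under 40% early, over 60% late), the transition state is early; the per cent of the stretch says where it lies on the way, which is another measure.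

How high is the barrier that H6 and H7 have to pass? For this passage of H6 and H7 the calculation finds a 13.2 kcal/mol barrier in electronic energy above the complex of the two partners at B3LYP-D3(BJ)/def2-SVP in the gas phase. The same passage of H6 and H7 carries a 16.2 kcal/mol barrier in electronic energy above the complex of the two partners at ωB97M-V/def2-TZVP//B3LYP-D3(BJ)/def2-SVP in the gas phase.

Of the two bonds that break, which has come further at the transition state? B7-H7 is further along than H6-N6 at the transition state.

And how do the two bonds on H7, B7-H7 and H7-C5, compare at the transition state? B7-H7 and H7-C5 are about equally far along at the transition state.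

Does B7-H7 also stand further along than H6-O2 at the transition state? B7-H7 is further along than H6-O2 at the transition state.

How do the two bonds on H6, H6-O2 and H6-N6, stand at the transition state? H6-O2 and H6-N6 are about equally far along at the transition state.

Do H6-O2 and H6-N6 change together along the path, or one after the other? Along the path H6-O2 and H6-N6 change together. The path runs in one stage.

Now H6-O2, H7-C5, H6-N6 and B7-H7 once more: at 99% of the stretch of the path in which the bonds change the electronic energy at B3LYP-D3(BJ)/def2-SVP in the gas phase is 6.6 kcal/mol below the complex of the two partners, with H6-O2 at 0.97 Å (bond order 0.80), H7-C5 at 1.11 Å (0.85), H6-N6 at 1.98 Å (0.07), B7-H7 at 1.91 Å (0.07).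

At 99% of that stretch the path is not yet at its end: the energy there lies 6.7 kcal/mol above the minimum at the product end of the path. For the step as a whole, the calculation gives a reaction energy of -13.3 kcal/mol in electronic energy between the minima at the two ends of the path at B3LYP-D3(BJ)/def2-SVP in the gas phase.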